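The question is which bonds change between which named atoms in the step `CC(C)O[CH2:6]/[CH:7]=[CH:8]\[CH:3]=[CH2:4]>>CC(C)O/[CH:6]=[CH:7]/[CH:8]=[CH:3]\[CH3:4]`, what sits at the reacting atoms, and what barrier the step has. H6-C4 has to be made and H6-C6 has to be broken. As drawn, from left to right, this step is a [1,5]-sigmatropic hydrogen shift. The reactant `[CH2:4]=[CH:3]/[CH:8]=[CH:7]\[CH2:6]OC(C)C` is an open-chain ether. Its oxygen carries an isopropyl group on one side and, on the other, a five-carbon chain attached through C6. The chain runs C6, C7, C8, C3, C4, with double bonds between C7 and C8 and between C3 and C4, and a single bond between C8 and C3. C6 is a methylene carbon: it bears the oxygen, C7, H6 and one further hydrogen. C7, C8 and C3 each carry one hydrogen. The double bond between C7 and C8 is drawn cis, with C6 and C3 on the same side. C4 is a terminal methylene carbon, bearing two hydrogens and its bond to C3. H6 leaves C6 and arrives at C4, at the opposite end of the chain. One bond forms and one breaks, and four bonds change order: C6-C7 rises to a double bond, C8-C3 rises to a double bond, C7-C8 drops to a single bond, and C3-C4 drops to a single bond. The oxygen stays on C6, and the isopropyl group is untouched. In the product `[CH3:4]/[CH:3]=[CH:8]\[CH:7]=[CH:6]\OC(C)C`, C4 is a methyl carbon holding the former H6, and C6 bears the oxygen and one hydrogen. The new double bond between C6 and C7 is drawn trans, with the oxygen and C8 on opposite sides. The new double bond between C8 and C3 is drawn cis, with C7 and C4 on the same side. The geometries come from B3LYP-D3(BJ)/def2-SVP; the barriers, electronic energies in the gas phase, count from the reactant at its lowest located minimum. From B3LYP-D3(BJ)/def2-SVP to ωB97M-V/def2-TZVP this step's barrier goes from 30.0 kcal/mol to 33.9 kcal/mol: by +3.9 kcal/mol. Eight of ten of the 502 steps of its class computed alike show a move between +0.8 kcal/mol and +4.5 kcal/mol, with a median of +3.3 kcal/mol: this step lies inside that span. What to allow for on a next step of this class computed alike: 2.5 kcal/mol around the barrier at B3LYP-D3(BJ)/def2-SVP with the class's median added, as in eight of ten or more of these steps. Held against this step: the sum, 33.3 kcal/mol, lies 0.6 kcal/mol from the barrier at ωB97M-V/def2-TZVP, 33.9 kcal/mol: inside the allowance.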